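The forecaster had the drawing and little else: the structures, the bonds that change, the level and medium, and what was asked, with no number from the calculation in view. The step as drawn is `c1ccc(/[C:3](=[CH:8]\COC[CH:1]=[CH2:2])[CH:4]=[CH2:5])nc1>>c1ccc([C:3]2=[CH:4][CH2:5][CH2:2][C@H:1]3COC[C@H:8]32)nc1`. As drawn, from left to right, this step is an intramolecular Diels-Alder reaction.

Start reading the left side at C3. This carbon carries the pyridine ring, attached at the position next to the ring nitrogen, and it sits inside a four-carbon array: C8 and C3 are joined by a double bond, C3 is singly bonded to C4, and C4 carries a double bond to the methylene end C5. From C8 a chain of carbon, oxygen and carbon runs to C1, and C1 is doubly bonded to the methylene end C2. So the chain ties the two reacting parts to each other. Two bonds must form, C8-C1 and C5-C2. In the same step C8-C3, C4-C5 and C1-C2 each drop to a single bond, and C3-C4 rises to a double bond. The product as drawn has a ring of six carbons fused to a five-membered ring that holds the oxygen. C3 keeps the pyridine ring.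

Two questions then stand: how high the climb is, and what the structure at the top looks like. The forecaster judged neither partner strongly activated. It expected a barrier of the ordinary thermal kind, lowered somewhat because the tether would hold the partners ready. The forecaster reasoned that the two new bonds would be unequal in length. C8-C1 should be the shorter one because the tether would constrain it and the aryl group at C3 would help there. The forecaster expected C5-C2 to lag at the free end of the array. The forecaster pictured a central transition state with both new bonds on their way and the old double bonds partly weakened.

Now for the calculation. Unless something else is named, an energy here is a free energy (harmonic, 1 M) at ωB97M-V/def2-TZVP on geometries from B3LYP-D3(BJ)/def2-SVP in the gas phase and a barrier is counted from the minimum at the reactant end of the path. The structure at the top of the climb is a true saddle point, with a single imaginary frequency of 465i cm-1. The step faces a barrier that comes to 25.9 kcal/mol in free energy (harmonic, 1 M) above the minimum at the reactant end of the path at ωB97M-V/def2-TZVP//B3LYP-D3(BJ)/def2-SVP in the gas phase. The blind forecast of 29.0 kcal/mol for the barrier in free energy (harmonic, 1 M) above the minimum at the reactant end of the path at ωB97M-V/def2-TZVP//B3LYP-D3(BJ)/def2-SVP in the gas phase came out 3.1 kcal/mol too high. Beyond the transition state the path runs on to the product, with a reaction energy that comes to -32.2 kcal/mol in free energy (harmonic, 1 M) between the minima at the two ends of the path at ωB97M-V/def2-TZVP//B3LYP-D3(BJ)/def2-SVP in the gas phase.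

Now the geometry of the structure at the top. The bond inside the new five-membered ring comes in with C8-C1 at 2.26 Å at the transition state. The forecast of 2.12 Å for C8-C1 came out 0.14 Å too short, which counts as a hit. The second new bond comes in with C5-C2 at 2.27 Å. The forecast of 2.40 Å for C5-C2 came out 0.13 Å too long, which counts as a hit. C8-C1 at the transition state, 2.26 Å, and C5-C2, 2.27 Å, are about the same. For scale, the path finishes with C8-C1 at 1.56 Å at the product end of the path and C5-C2 at 1.54 Å.

Lengths are one measure, and bond orders are another. Bond orders are Wiberg bond orders in the IAO basis and charges are IAO charges, at B3LYP-D3(BJ)/def2-SVP. The new bonds have C8-C1 with a bond order of 0.31 at the transition state and C5-C2 with a bond order of 0.35. Within the four-carbon array the calculation has C3-C4 with a bond order of 1.32 and C8-C3 with a bond order of 1.45. The two double bonds with methylene ends come with C4-C5 with a bond order of 1.54 and C1-C2 with a bond order of 1.54. The methylene carbons themselves carry -0.28 e on C5 at the reactant end of the path and -0.29 e on C2. Their charges in the other structure are -0.25 e on C5 at the transition state and -0.27 e on C2.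

Then comes the timing of the two new bonds. The path runs in one stage, and along the path C5-C2 and C8-C1 change together. The pair comes with a synchronicity of 0.96 at the transition state. C8-C1 makes up 42% of the stretching of the two forming bonds in the imaginary mode, and C5-C2 makes up 58% of the stretching of the two forming bonds in the imaginary mode. At the transition state, C5-C2 and C8-C1 are about equally far along.

How far along the path does that put the structure? C8-C1 has covered 32% of the way to its product bond order at the transition state, and C5-C2 has covered 35% of the way to its product bond order. On average the two forming bonds stand at 34% of their change in bond order. The blind forecast that the transition state would be central does not hold: this is an early transition state.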